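Let us walk through this one as a class, and let us begin with what is drawn. One partner is `C=CC[N+:4](=[CH2:3])[O-:6]`. Its nitrogen N4 carries a positive formal charge and holds three things: an allyl group, a double bond to the methylene carbon C3, and the oxygen O6 with its negative formal charge. The other partner is `C/[CH:8]=[CH:7]/CO`, an alkene with the two substituents on opposite sides of the double bond. C8 bears a methyl group, and C7 bears a hydroxymethyl group. You also see a second alkene in the allyl group on N4; it appears unchanged in the product.

Now look at the product, `C=CC[N:4]1[CH2:3][C@@H:7](CO)[C@H:8](C)[O:6]1`. What has happened? A ring of five atoms has appeared, and it runs N4, C3, C7, C8, O6. So two bonds form: C3-C7 is a new bond between the methylene carbon and the carbon with the hydroxymethyl group, and O6-C8 is a new bond between the oxygen and the carbon with the methyl group. In the drawing, C3-N4 drops to a single bond, and C7-C8 drops to a single bond as well. At the transition state the reacting atoms form a ring of five atoms, and its shape is exo.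

What is open, then? How high is the climb? Where on the path does the transition state lie? Do the bonds change in one go or in separate stages?

You need two conventions in hand for the numbers that come. For the energies: unless something else is named, an energy here is an electronic energy at B3LYP-D3(BJ)/def2-SVP in the gas phase, and a barrier is counted from the complex of the two partners. For the bonds: the bond orders are of Wiberg's kind, in the IAO basis and the charges are IAO charges.

Start on the reactant side and keep your eyes on the two gaps, from C3 to C7 and from O6 to C8. In the calculation, 26% into the stretch of the path in which the bonds change, the electronic energy at B3LYP-D3(BJ)/def2-SVP in the gas phase stands at 11.5 kcal/mol above the complex of the two partners; C3-C7 is 2.41 Å long (bond order 0.16), O6-C8 is 2.33 Å long (0.15).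

Where is the top? The computed path says that the transition state lies at 48% of the stretch of the path in which the bonds change. And how is that position to be judged? Here judged by how far the bond changes have come, the transition state is early.

How high is it? The saddle point has a barrier in electronic energy above the complex of the two partners at B3LYP-D3(BJ)/def2-SVP in the gas phase that comes to 15.6 kcal/mol. On the same geometry, the second method yields a barrier in electronic energy above the complex of the two partners at ωB97M-V/def2-TZVP//B3LYP-D3(BJ)/def2-SVP in the gas phase that comes to 18.9 kcal/mol.

Now the question of stages. You asked whether there is a pause somewhere on the way; along the path the bonds change in one stage. For each new bond you can also ask where its own midpoint lies. For the carbon-carbon contact, C3-C7 is half changed at 52% of the stretch of the path in which the bonds change. For the oxygen-carbon contact, O6-C8 is half changed at 59% of that stretch.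

Finally, go to the product end and look once again at the same two distances, now inside the closed ring. There, 97% into the stretch of the path in which the bonds change, the electronic energy at B3LYP-D3(BJ)/def2-SVP in the gas phase stands at 13.5 kcal/mol below the complex of the two partners; C3-C7 is 1.59 Å long (bond order 0.94), O6-C8 is 1.60 Å long (0.85).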